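`OC[CH2:6][NH:7][CH:2]=[O:1]`

C6-O1 to be made and C6-N7 to be broken: you can find both in `OC[CH2:6][NH:7][CH:2]=[O:1]>>[H]/[N:7]=[CH:2]/[O:1][CH2:6]CO`. A carbon-oxygen bond forms, a carbon-nitrogen bond breaks, a carbon-nitrogen single bond becomes a double bond and a carbon-oxygen double bond becomes a single bond: this pattern the step shares with the other members of its class, steps that start from one molecule, all from two public data sets, all recomputed alike. Membership goes by the changing bonds and by which of them share an atom, not by what else the molecule bears; the largest member has 10 non-hydrogen atoms.

What are you looking at on the left? A single molecule, a formamide whose nitrogen carries a chain of two methylene groups with a hydroxyl group at its end. Start at the formyl carbon C2: it bears one hydrogen, a double bond to O1 and a single bond to N7. And N7? Besides C2 it bears one hydrogen and C6. C6 is a methylene carbon, and its other neighbour is the second methylene group of the chain, the one that carries the hydroxyl group. Which partner does C6 have on the right? O1: C6-O1 is the new bond, and C6-N7 breaks. In the same step N7-C2 rises to a double bond and C2-O1 drops to a single bond. At the saddle point C6, N7, C2 and O1 form a ring of four atoms. And what is the product? An imidate, whose N7 bears just its hydrogen and the double bond to C2, and whose O1 now bridges C2 and C6.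

The geometries come from B3LYP-D3(BJ)/def2-SVP; the barriers, electronic energies in the gas phase, count from the minimum at the reactant end of the path. +0.2 kcal/mol: by so much this step's barrier moves from B3LYP-D3(BJ)/def2-SVP, 70.2 kcal/mol, to ωB97M-V/def2-TZVP, 70.4 kcal/mol. Eight of ten of the 122 steps of its class computed alike show a move between -2.6 kcal/mol and +2.0 kcal/mol, with a median of -1.3 kcal/mol: this step lies inside that span. Here the allowance outweighs the class's median move, -1.3 kcal/mol; for a next step of this class computed alike, add the class's median to its barrier at B3LYP-D3(BJ)/def2-SVP and allow 3.3 kcal/mol either way for the barrier at ωB97M-V/def2-TZVP: the sum lay that near in eight of ten or more of the steps counted. This step's own two misses: 0.2 kcal/mol with nothing added, 1.5 kcal/mol with the median added (68.9 kcal/mol against 70.4 kcal/mol); the second is within the allowance; here the barrier at B3LYP-D3(BJ)/def2-SVP taken as it is lies nearer than the sum. This step is one of the 122 steps counted.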